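`FC(F)(F)c1c2n(c(CC3CC3)nn2)cc[c:3]1[C@@H:2]1[CH2:8][CH2:1][C@H:5]([c:7]2c(cc(F)cc2)F)[CH2:6][CH2:4]1`

I start with the rings. A cyclohexane ring sits in the middle. It carries a difluorophenyl ring on C5. On the opposite carbon, C2, it carries a fused pyridine and triazole system, bonded through C3. A trifluoromethyl group sits beside C3, and a cyclopropane hangs from the triazole by a methylene link. Here is the molecule: `FC(F)(F)c1c2n(c(CC3CC3)nn2)cc[c:3]1[C@@H:2]1[CH2:8][CH2:1][C@H:5]([c:7]2c(cc(F)cc2)F)[CH2:6][CH2:4]1`. The moving atoms are C5-C6-C4-C2-C8-C1. I trace them and find the cyclohexane ring itself. No bond forms or breaks: this is a cyclohexane ring moving out of its chair. I fix the start next. The chair is the one in which C7 on C5 is equatorial and C3 on C2 is axial. A chair with an axial group need not be the lower of the ring's two chairs. I look for the destination. The ring sets out as a chair and ends as a boat-like form. OrbMol v2 (a neural network potential) yielded structures and energies.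

The forecaster read the groups on C5 and C2 as a cis arrangement and judged the start clearly strained, with the trifluoromethyl group and ring edge of the fused system pressing on the hydrogens of the same ring face. Some contact between the aryl face and the ring offset this, the forecaster allowed, though not enough to remove the strain. It took the unsubstituted cyclohexane as its reference and asked how the groups altered that picture. As the ring flexed, C3 could tilt outward and ease the crowding, while the difluorophenyl ring rode along as a passenger and the cyclopropylmethyl arm stayed too far away to matter. In the boat-like form both groups could take roughly equatorial-like positions, and most of the axial strain would vanish. The forecaster therefore placed both energies beneath the parent values, the barrier only modestly, since eclipsing persisted in the flattened section and C3 had to swing past its neighbours, and the end point further, since the full relief arrived there.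

Now I turn to the calculation. Energies are gas-phase electronic energy, counted from the starting form, save where noted. I read off a barrier of 8.1 kcal/mol in electronic energy. The path began from one starting conformer. For the barrier in electronic energy the forecast stood at 8.5 kcal/mol, 0.4 kcal/mol too high. I move on to the end of the path. The end lies 1.9 kcal/mol above the start in electronic energy. The guess for end minus start in electronic energy, 3.0 kcal/mol, ended up 1.1 kcal/mol too high. I follow the ring along the path. The total pucker of the ring moves from 0.52 Å through 0.55 Å at the saddle to 0.75 Å. The potential was built to copy ωB97M-V in def2-TZVPD. I add 6.2 kcal/mol in electronic energy for the reverse step. I also note 8.5 kcal/mol as the free energy of activation at 298 K (low modes treated after Grimme). The free energy of the step at 298 K comes to 1.4 kcal/mol. Other ways out of this chair, and the other chair, were not computed.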